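`[CuH:4]<-1(<-[CH:3](Cn2nc(cc2)-c2c(ccc(c2)Br)OC)=[CH2:5]1)<-[C:2]1N(c2c(cc(cc2C)C)C)CCN1c1c(C)cc(cc1C)C`

Start with the organic partner: an allyl group on a nitrogen of a pyrazole ring, held side-on by Cu4 through its alkene carbons C3 and C5. The same pyrazole carries, on the carbon next to its other nitrogen, a phenyl ring with a methoxy group beside the link and a bromine para to the methoxy. C5 is the end of the allyl group, a methylene carbon, and C3 is the inner alkene carbon, attached to the methylene on the pyrazole nitrogen. Here is the whole step: `[CuH:4]<-1(<-[CH:3](Cn2nc(cc2)-c2c(ccc(c2)Br)OC)=[CH2:5]1)<-[C:2]1N(c2c(cc(cc2C)C)C)CCN1c1c(C)cc(cc1C)C>>[Cu:4]([C@@H:3]([CH3:5])Cn1ccc(-c2c(OC)ccc(Br)c2)n1)<-[C:2]1N(c2c(cc(cc2C)C)C)CCN1c1c(C)cc(cc1C)C`.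

What happens here is an insertion of an alkene into a copper-hydrogen bond that leaves copper on the inner carbon. Cu4 holds H4 directly, beside the alkene. What else sits on the metal? The ligands on Cu4 at the start include a dimesityl imidazolidinylidene carbene, attached through C2, the carbon between the ring nitrogens. Both energies and geometries were taken from a neural network potential named OrbMol v2; OrbMol v2 imitates ωB97M-V/def2-TZVPD; a small network trained at that level on similar steps corrected both geometries and energies.

Which atoms move? As drawn, C5-H4 forms while Cu4-H4 and Cu4-C5 break. At the finish C5 is a methyl group, Cu4 stays on C3, and C3 has become a stereocentre. The pyrazole, its aryl group and the carbene keep their bonds as drawn. Where does this stand in the cycle? This is a single step of the cycle, from a complex taken as formed. What of the other orientation of the alkene? The direction of addition was set by the drawing and not found by the calculation, and the direction with Cu4 on C5 is not told here. Does anything elsewhere in the molecule react? No other reactive group of the molecule was tried. Which spin state applies? The complex was taken as a singlet throughout.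

Now let the lengths tell the shape, starting with the bonds at the metal. Cu4-H4 passes from 1.56 Å at the outset to 1.60 Å at the top, and at the outset Cu4-C5 is 2.01 Å, at the top 2.02 Å. Then turn to the alkene carbons themselves. C3-C5 passes from 1.39 Å at the outset to 1.45 Å at the top. What does the top look like for the forming bond and the carbene? C5-H4 is 1.61 Å at the top, and at the top Cu4-C2 is 1.90 Å. What of the finish? No bond lengths are given for the end, as too few were checked.

Last come the energies. Barriers are counted from the first minimum, as gas-phase electronic energy. You face a climb of 12.1 kcal/mol to the saddle point. A single starting conformer stands behind the barrier. The second minimum sits 20.0 kcal/mol below the first, which leaves you a barrier that comes to 32.1 kcal/mol for the way back. Zero-point energy is missing from the electronic energies, while a hydrogen moves in this step.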